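The bonds to be made and broken are read off the drawn reaction, `CS[C:5]1=[C:1](C)[C@@H:10]2[O:7][C:2](=O)[C@@:4]1(F)[CH:6]=[CH:9]2>>O=[C:2]=[O:7].CS[c:5]1[c:4](F)[cH:6][cH:9][cH:10][c:1]1C`. As drawn, from left to right, this step is a retro-Diels-Alder loss of carbon dioxide from the bicyclic adduct of a 2-pyrone and an alkyne. Two bonds break, C4-C2 and C10-O7, and no bond forms between atoms that stand apart in the reactant. The reactant, `CS[C:5]1=[C:1](C)[C@@H:10]2[O:7][C:2](=O)[C@@:4]1(F)[CH:6]=[CH:9]2`, is a bicycle with C4 and C10 as its bridgehead carbons, linked by three bridges of two atoms each. One bridge is C5 and C1, joined by a double bond; C5 carries the methylthio group and C1 the methyl group. A second bridge is C6 and C9, also joined by a double bond, with one hydrogen on each carbon. The third is the lactone unit, in which the carbonyl carbon C2 is bonded to C4 and its ring oxygen O7 to C10. The bridgehead C4 carries fluorine, and C10 carries hydrogen. The product side holds two molecules. One is carbon dioxide, `O=[C:2]=[O:7]`, in which O7-C2 rises to a double bond. The other is `CS[c:5]1[c:4](F)[cH:6][cH:9][cH:10][c:1]1C`, a benzene ring made up of the carbons of the two remaining bridges and the two bridgeheads. C4 and C10 each have four neighbours in the reactant and three in this ring. All energies are electronic energies in the gas phase; the two levels differ in how the energy is computed, not in the structures: the geometries are those of B3LYP-D3(BJ)/def2-SVP; reaction energies are differences between the separate, relaxed molecules of the two sides. This step's reaction energy reads -53.1 kcal/mol at B3LYP/def2-SVP and -47.3 kcal/mol at B3LYP-D3(BJ)/def2-SVP: the reaction energy shifts by +5.8 kcal/mol. For this class (367 counted steps), the same change of level shifts the reaction energy by +5.7 kcal/mol in the median, by +5.4 kcal/mol to +6.4 kcal/mol in eight of ten; this step is among those counted and lies inside that span. With a further step of this class in hand, its reaction energy at B3LYP/def2-SVP plus 5.7 kcal/mol stands for the one at B3LYP-D3(BJ)/def2-SVP; 0.7 kcal/mol is the margin, as far as that span reaches from the median; the margin is on the shift between the two levels alone, not on how accurate either level is. For this step the rule yields -53.1 kcal/mol plus 5.7 kcal/mol, that is -47.4 kcal/mol; the calculation at B3LYP-D3(BJ)/def2-SVP has -47.3 kcal/mol, a gap of 0.1 kcal/mol, inside the margin.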